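`O=C(C(F)(F)F)[C@@H:1]([CH:8]=[CH2:6])[O:7][C:9]#[N:3]`

Start with the bonds to be made and broken, N3-C6 and O7-C1, and read them off the reaction as drawn: `O=C(C(F)(F)F)[C@@H:1]([CH:8]=[CH2:6])[O:7][C:9]#[N:3]>>O=C(C(F)(F)F)/[CH:1]=[CH:8]\[CH2:6][N:3]=[C:9]=[O:7]`.

As drawn, from left to right, this step is a [3,3]-sigmatropic rearrangement of an allylic cyanate or thiocyanate to an isocyanate or isothiocyanate.

What is the starting molecule? You have `[CH2:6]=[CH:8][C@@H:1]([O:7][C:9]#[N:3])C(=O)C(F)(F)F`, a cyanate: O7 is bonded to C1 and to C9, and C9 is triply bonded to N3. And at the other end? There you have `[O:7]=[C:9]=[N:3][CH2:6]/[CH:8]=[CH:1]\C(=O)C(F)(F)F`, an isocyanate: N3 is bonded to C6 and doubly to C9, and C9 is doubly bonded to O7. Both structures hold the same atoms; nothing enters and nothing leaves.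

Now walk round the reacting atoms with me. N3-C6 is the new bond, and it joins the nitrogen of the cyano group to the terminal carbon of the alkene. O7-C1 breaks, and the oxygen parts from the carbon that held it. So one bond forms and one breaks. How many others change? Four, and you can see each of them in the drawings. C9-O7 rises to a double bond. C1-C8 rises to a double bond. C8-C6 drops to a single bond. N3-C9 goes from a triple bond to a double bond.

What does this step carry at those atoms? C1 bears one hydrogen and a ketone carbonyl group, and the carbon of that carbonyl group bears a trifluoromethyl group. With O7 and C8 as well, C1 has four different groups on it, and as drawn it is a stereocentre in the reactant. In the product that stereocentre is gone: C1 is an alkene carbon with the same carbonyl group still attached. C8 bears one hydrogen at both ends of the step. C6 starts as the methylene end of the alkene and finishes as a methylene group bonded to N3. O7, C9 and N3 bear no further groups.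

And at the saddle point? There the reacting atoms N3, C9, O7, C1, C8 and C6 form a ring of six atoms, and the ketone carbonyl group on C1 is s-cis to the forming C1-C8 double bond.

A bond's progress is the share made of its change in Wiberg bond order from end to end of the path; the energies, electronic, in the gas phase, at B3LYP-D3(BJ)/def2-SVP, count from the minimum at the reactant end of the path.

This step's barrier is 11.7 kcal/mol and its reaction energy -38.7 kcal/mol.

The saddle point has N3-C6 at 2.58 Å (bond order 0.13) and O7-C1 at 1.94 Å (bond order 0.40).

There the two forming and breaking bonds have come 33% of their way on the mean; in its class, 162 steps computed alike, the median is 38% and eight of ten lie between 34% and 41%: this step lies at the lower edge of that span, within a point of its end.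

Of these steps the half with a reaction energy of -29.8 kcal/mol or under has its saddle points at a median of 36%, the other half at 40%: in this class the bonds have come less far at the saddle points of the more downhill steps; this step is of the more downhill half.

Three classes, computed alike and ordered by their median reaction energies, each with that median and, behind it, the median of how far the bonds have come at its saddle points: 78 steps of the kind a Diels-Alder reaction with an alkyne as the dienophile: -54.9 kcal/mol, 29%; this step's own class, 162 steps: -29.8 kcal/mol, 38%; 210 steps of the kind an electrocyclic ring opening of a cyclobutene: -9.5 kcal/mol, 45%.

Within 4 points of the median of this step's class: there lie eight of ten or more of its steps, and so much a next step of the class has to allow for; less far the more downhill that next step is.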